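Before any energy is quoted, what do the drawn structures say? In `CC(=O)[CH:9]=[N+:6]=[N-:8]` the carbon C9 carries an acetyl group and one hydrogen, and it is joined to N6, which bears the formal positive charge; N8 at the end of the chain bears the negative one. In `CS/[CH:2]=[CH:5]/C` the double bond C5-C2 has a methylthio group on C2 and a methyl group on C5. The product `CS[C@@H:2]1[N:8]=[N:6][C@@H:9](C(C)=O)[C@H:5]1C` is a five-membered ring holding two adjacent nitrogen atoms. To get there, C9-C5 forms and N8-C2 forms. C5-C2 drops to a single bond, and C9-N6 drops to a single bond. The sulfur-bearing carbon thus ends up next to N8, and the methyl-bearing carbon next to the acetyl-bearing C9. At the saddle point the reacting atoms form a ring of five atoms, and the carbonyl of the acetyl group is s-trans to the reacting double bond C9-N6.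

What has to be fixed before a barrier means anything? The level, the medium, the kind of energy and the zero have to be named. For everything below, the level is B3LYP-D3(BJ)/def2-SVP in the gas phase and the energies are given in electronic energy, unless something else is named; a barrier is counted from the separated molecules. The saddle point and the minima on both sides were optimised there, and every other level is a single point on those geometries.

How high is the saddle point, and where does the product lie? The optimisation level yields a barrier of 15.6 kcal/mol in electronic energy above the separated molecules at B3LYP-D3(BJ)/def2-SVP in the gas phase. For the ring closure as a whole it returns a -24.7 kcal/mol reaction energy in electronic energy between the separate, relaxed molecules of the two sides at B3LYP-D3(BJ)/def2-SVP in the gas phase.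

A sceptic then asks how firmly these two numbers are tied to the level that produced them. What comes out at the level whose name lacks the dispersion term? The single points give a barrier of 25.1 kcal/mol in electronic energy above the separated molecules at B3LYP/def2-SVP//B3LYP-D3(BJ)/def2-SVP in the gas phase, along with a -16.2 kcal/mol reaction energy in electronic energy between the separate, relaxed molecules of the two sides at B3LYP/def2-SVP//B3LYP-D3(BJ)/def2-SVP in the gas phase. As for the shift, going from B3LYP-D3(BJ)/def2-SVP to B3LYP/def2-SVP//B3LYP-D3(BJ)/def2-SVP, in electronic energy in the gas phase, raises the barrier, counted from the separated molecules, by 9.5 kcal/mol.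

What of the next level, which carries the same basis set and dispersion term in its name? Here the calculation finds a barrier of 15.1 kcal/mol in electronic energy above the separated molecules at PBE0-D3(BJ)/def2-SVP//B3LYP-D3(BJ)/def2-SVP in the gas phase, and beside it stands a -32.7 kcal/mol reaction energy in electronic energy between the separate, relaxed molecules of the two sides at PBE0-D3(BJ)/def2-SVP//B3LYP-D3(BJ)/def2-SVP in the gas phase. Against the geometry's own level, going from B3LYP-D3(BJ)/def2-SVP to PBE0-D3(BJ)/def2-SVP//B3LYP-D3(BJ)/def2-SVP, in electronic energy in the gas phase, moves the barrier, counted from the separated molecules, by 0.5 kcal/mol, which counts as about the same.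

One level remains, and its name differs throughout. It puts the step at a barrier of 17.6 kcal/mol in electronic energy above the separated molecules at M06-2X/6-31G(d)//B3LYP-D3(BJ)/def2-SVP in the gas phase, with a -33.9 kcal/mol reaction energy in electronic energy between the separate, relaxed molecules of the two sides at M06-2X/6-31G(d)//B3LYP-D3(BJ)/def2-SVP in the gas phase. How large is the shift this time? In the computed numbers, going from B3LYP-D3(BJ)/def2-SVP to M06-2X/6-31G(d)//B3LYP-D3(BJ)/def2-SVP, in electronic energy in the gas phase, raises the barrier, counted from the separated molecules, by 1.9 kcal/mol.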